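The bonds to be broken and made stand in the labels of `C[c:9]1[n:2][n:5](Cc2ccccc2)[c:1](=O)[o:3]1>>C[C:9]#[N+:2][N-:5]Cc1ccccc1.O=[C:1]=[O:3]`: C9-O3 and N5-C1 break, and no bond forms between atoms that start unbonded. As drawn, from left to right, this step is a loss of carbon dioxide from a 1,3,4-oxadiazol-2(3H)-one to a nitrile imine. The reactant, `C[c:9]1[n:2][n:5](Cc2ccccc2)[c:1](=O)[o:3]1`, is a five-membered ring of C9, N2, N5, C1 and O3, with the two nitrogens side by side and the ring oxygen between the two ring carbons. As drawn, it bears no formal charge. C9 carries a methyl group and has its double bond to N2. N5 carries a benzyl group, whose methylene links the nitrogen to a phenyl ring. C1 is the carbonyl carbon of the ring: it bears an exocyclic oxygen and is joined to N5 and to O3 by single bonds. Cutting C9-O3 and N5-C1 divides the ring into two fragments, one holding C9, N2 and N5, the other holding C1 and O3. In the first fragment, `C[C:9]#[N+:2][N-:5]Cc1ccccc1`, C9-N2 rises to a triple bond, and C9 now bears that triple bond and the methyl group. N2 now carries a formal positive charge, and N5, which keeps its bond to N2 and its benzyl group, a formal negative charge. In the second fragment, `O=[C:1]=[O:3]`, C1-O3 rises to a double bond, and C1 now bears two double bonds to oxygen. The bonds of the methyl group and of the benzyl group stand outside the list of changes, and so does the bond from C1 to the exocyclic oxygen. On geometries from B3LYP-D3(BJ)/def2-SVP throughout: electronic energies in the gas phase, with barriers from the reactant at its lowest located minimum. 53.3 kcal/mol at B3LYP-D3(BJ)/def2-SVP, 58.3 kcal/mol at ωB97M-V/def2-TZVP: this step's barrier moves by +5.0 kcal/mol between the two. For that change the class's median is +5.6 kcal/mol over 54 steps computed alike; eight of ten lie between +5.1 kcal/mol and +6.7 kcal/mol; this step lies under the lower end of that span. In eight of ten or more of these steps the class's median, added to the barrier at B3LYP-D3(BJ)/def2-SVP, gave the barrier at ωB97M-V/def2-TZVP to within 1.1 kcal/mol: on a next step of the class computed alike allow for that much. For this step the sum is 58.9 kcal/mol and the barrier at ωB97M-V/def2-TZVP 58.3 kcal/mol: 0.6 kcal/mol apart, within the allowance; the allowance is the longer of the span's two sides, so a step beyond the span's nearer end can still lie within the allowance; taken as it is, the barrier at B3LYP-D3(BJ)/def2-SVP misses that at ωB97M-V/def2-TZVP by 5.0 kcal/mol; this step is itself among the 54 steps counted.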